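The starting molecule `Br[C:3](/[CH:2]=[CH:8]\[CH:9]=[CH2:7])=[CH2:4]` is an open chain of six carbons with three double bonds drawn in alternation. C3 carries the bromine and is joined to the methylene end C4. At the opposite end of the chain stands a second methylene carbon, C7, bound to C9. The middle double bond, between C2 and C8, holds both arms of the chain on the same side.

Which bonds have to change to reach `Br[C:3]1=[CH:2][CH:8]=[CH:9][CH2:7][CH2:4]1`? The two methylene ends are joined, so a six-membered ring closes. C7-C4 forms as the one new bond. C7-C9 drops to a single bond, and so do C8-C2 and C3-C4. C9-C8 rises to a double bond, and so does C2-C3. The bromine stays on C3 throughout, now on a double bond inside the ring.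

How high is the barrier of this ring closure, and what does the step give back? The saddle point and the minima on both sides were optimised at B3LYP-D3(BJ)/def2-SVP, and every other level named below is a single point on those structures. A word on conventions comes before any number: energies are given in electronic energy at B3LYP-D3(BJ)/def2-SVP in the gas phase, unless something else is named, and a barrier is counted from the reactant at its lowest located minimum. For the closure the optimised structures yield a 24.2 kcal/mol barrier in electronic energy above the reactant at its lowest located minimum at B3LYP-D3(BJ)/def2-SVP in the gas phase. The product side comes with a -21.2 kcal/mol reaction energy in electronic energy between the separate, relaxed molecules of the two sides at B3LYP-D3(BJ)/def2-SVP in the gas phase.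

What does the related level without the dispersion term and with another basis set say? The single points lead to a 25.8 kcal/mol barrier in electronic energy above the reactant at its lowest located minimum at B3LYP/6-31G(d)//B3LYP-D3(BJ)/def2-SVP in the gas phase. Put as a shift, going from B3LYP-D3(BJ)/def2-SVP to B3LYP/6-31G(d)//B3LYP-D3(BJ)/def2-SVP, in electronic energy in the gas phase, raises the barrier, counted from the reactant at its lowest located minimum, by 1.6 kcal/mol. The reaction energy there is a -19.6 kcal/mol reaction energy in electronic energy between the separate, relaxed molecules of the two sides at B3LYP/6-31G(d)//B3LYP-D3(BJ)/def2-SVP in the gas phase.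

Next, keeping the basis set of the geometry, what comes from the range-separated level? The result is a 26.6 kcal/mol barrier in electronic energy above the reactant at its lowest located minimum at ωB97X-D/def2-SVP//B3LYP-D3(BJ)/def2-SVP in the gas phase. Against the geometry's own level, going from B3LYP-D3(BJ)/def2-SVP to ωB97X-D/def2-SVP//B3LYP-D3(BJ)/def2-SVP, in electronic energy in the gas phase, raises the barrier, counted from the reactant at its lowest located minimum, by 2.4 kcal/mol. Beside it stands a -25.8 kcal/mol reaction energy in electronic energy between the separate, relaxed molecules of the two sides at ωB97X-D/def2-SVP//B3LYP-D3(BJ)/def2-SVP in the gas phase.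

Two levels with the triple-zeta basis set remain. How does the ring closure come out at each of them? One of them has a 23.8 kcal/mol barrier in electronic energy above the reactant at its lowest located minimum at PBE0-D3(BJ)/def2-TZVP//B3LYP-D3(BJ)/def2-SVP in the gas phase. In terms of the shift, going from B3LYP-D3(BJ)/def2-SVP to PBE0-D3(BJ)/def2-TZVP//B3LYP-D3(BJ)/def2-SVP, in electronic energy in the gas phase, moves the barrier, counted from the reactant at its lowest located minimum, by 0.5 kcal/mol, which counts as about the same. Its reaction energy is a -24.1 kcal/mol reaction energy in electronic energy between the separate, relaxed molecules of the two sides at PBE0-D3(BJ)/def2-TZVP//B3LYP-D3(BJ)/def2-SVP in the gas phase.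

The other one returns a 27.8 kcal/mol barrier in electronic energy above the reactant at its lowest located minimum at ωB97M-V/def2-TZVP//B3LYP-D3(BJ)/def2-SVP in the gas phase. The step itself has a -22.6 kcal/mol reaction energy in electronic energy between the separate, relaxed molecules of the two sides at ωB97M-V/def2-TZVP//B3LYP-D3(BJ)/def2-SVP in the gas phase. As for the distance from the starting value, going from B3LYP-D3(BJ)/def2-SVP to ωB97M-V/def2-TZVP//B3LYP-D3(BJ)/def2-SVP, in electronic energy in the gas phase, raises the barrier, counted from the reactant at its lowest located minimum, by 3.5 kcal/mol.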